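We start at the board with two structures, `C=C([C:6](C)=[O:9])[CH:2](N)[OH:13]` for the first reaction and `[H]/N=[C:10](/[N:1]=[CH2:14])[N:4](N)[CH:3]=C` for the second reaction.

Let us walk through the first reaction's starting structure. A terminal methylene is double-bonded to an inner alkene carbon, and that carbon carries two branches. One branch is an acetyl group, with C6 as its carbonyl carbon and O9 as its carbonyl oxygen. The other branch is C2, a carbon that bears an amino group, the hydrogen H2 and a hydroxyl group made of O13 and H13.

Now the second reaction's starting structure. Here C10 has three nitrogens around it. One is an imine nitrogen with its hydrogen. The next is N1, double-bonded to the methylene carbon C14. The third is N4, which carries an amino group and a vinyl group attached through C3. Both starting structures are drawn free of formal charges, and we see no ring in either.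

Where do the atoms go? The first reaction ends at `C=C([CH:6](C)[OH:9])[C:2](N)=[O:13]`. Reading across the arrow, C2-H2 breaks and C6-H2 forms. In the same step O13-H13 breaks and O9-H13 forms. Two bonds form and two break, and the atoms that change partners are both hydrogens. C2-O13 rises to a double bond, and C6-O9 drops to a single bond. On the right, C2 is the carbon of an amide, with its amino group and the carbonyl oxygen O13. C6 is now an alcohol carbon bearing the methyl group, the former H2 and a hydroxyl group made of O9 and the former H13. The carbonyl has swapped branches: it sat at C6 and now sits at C2, and the hydroxyl group has gone the other way. At the saddle point the reacting atoms form a ring of six atoms, running C2, H2, C6, O9, H13, O13 and back to C2.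

The second reaction ends at `[H]/N=[C:10](/[N:1]([CH2-:14])[CH:3]=C)[N:4]=[NH2+]`. Here the vinyl group changes its nitrogen: N4-C3 breaks and C3-N1 forms. One bond forms and one breaks, and the atom that changes partners is the carbon C3, with its methylene end attached. C14-N1 drops to a single bond. On the right, C14 is drawn with a negative formal charge. N4 is drawn with a double bond to its outer nitrogen, and that outer nitrogen carries a positive formal charge. C10 keeps its three nitrogens, and N1 now has C10, C14 and C3 as its neighbours.

What do the two have in common on the board? In each, the same atoms stand on both sides of the arrow, and a terminal carbon-carbon double bond is drawn on both sides. The differences are plain as well. The first reaction is built from five carbons, two oxygens and one nitrogen, the second from four carbons and four nitrogens. The first reaction's right-hand structure is free of formal charges, while the second's holds a positive and a negative one. The first reaction shifts hydrogens between sites on two branches, and the second shifts a carbon between two nitrogens.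

With both drawings on the board, we note that in the first reaction a hydrogen is among the atoms whose bonds form or break, in the second reaction none is; both start from one molecule and end as one; the two are paired because their electronic barriers lie within 5.0 kcal/mol, their heavy atoms within three, they share no molecule and are not of one class.

Let us mark where the hydrogens sit at the start. In the first reaction they sit on the terminal methylene, the methyl group, the amino group, C2 and O13. In the second reaction they sit on the imine nitrogen, the amino group on N4, C14 and the vinyl group.

The level is ωB97M-V/def2-TZVP on geometries from B3LYP-D3(BJ)/def2-SVP in the gas phase throughout; each barrier is counted from the minimum at the reactant end of the path. A frequency calculation at B3LYP-D3(BJ)/def2-SVP gives the zero-point and thermal terms; the temperature is 298.15 K.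

From electronic energy to free energy, the first reaction's barrier in kcal/mol reads 58.1 (electronic energy), 53.2 (zero-point energy added), 52.8 (enthalpy), 54.0 (free energy, harmonic, 1 atm), 53.7 (free energy, low modes after Grimme, 1 M).

From electronic energy to free energy, the second reaction's barrier in kcal/mol reads 58.0 (electronic energy), 56.0 (zero-point energy added), 55.7 (enthalpy), 57.4 (free energy, harmonic, 1 atm), 56.8 (free energy, low modes after Grimme, 1 M).

From 1 atm to 1 M neither free-energy barrier moves: in each reaction one species becomes one saddle point. The low modes' treatment after Grimme moves the first reaction's barrier by about -0.3 and the second's by about -0.7 kcal/mol in the last step, apart from the standard state.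

In electronic energy the two barriers lie within 1.0 kcal/mol of each other; in free energy (low modes after Grimme, 1 M) the second reaction's is the higher by 3.1 kcal/mol. Step by step, the first reaction's barrier less the second's changes by -2.9 with zero-point energy, by -0.1 on the way to enthalpy, by -0.5 on the way to free energy and by +0.3 kcal/mol in the last step: together -3.2 kcal/mol, from +0.1 kcal/mol in electronic energy to -3.1 kcal/mol in free energy (low modes after Grimme, 1 M); a plus raises the first reaction's barrier against the second's. The largest of the four parts is that of zero-point energy; among pairs of this kind (a hydrogen at the changing bonds in one reaction alone; both from one molecule to one) chosen as this one is, computed alike, in which one step leads at all, it is that step in 74 of every 100. Adding zero-point energy moves the first reaction's barrier by -4.9 and the second reaction's by -2.0 kcal/mol: the first reaction's step is the lower.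

In the drawing with the acetyl group, C2-H2 sits on the carbon that also carries the amino group and the hydroxyl group.

Before anything changes the first reaction has nine bonds to hydrogen as drawn, the second eight. Above 2,500 cm-1 the first reaction has nine modes in the reactant and seven at the saddle point, the second eight and eight; in both the first count equals the number of bonds to hydrogen atoms; C2-H2 and O13-H13, the two bonds to hydrogen that break in the first reaction, stand beside two such modes that are missing at its saddle point; the second reaction has no bond to hydrogen that breaks and keeps every such mode. Of the two zero-point steps the modes above 2,500 cm-1 give -9.3 in the first reaction and +0.2 kcal/mol in the second, the lower in the first reaction; all other modes together give +4.4 in the first and -2.2 kcal/mol in the second. In this pair, as in 79 of 100 of its kind, the lower zero-point step is that of the reaction with a hydrogen among the atoms whose bonds form or break; here every pair of the kind is counted, whichever step leads, and only the two zero-point steps are compared. The modes above 2,500 cm-1 are the stretches of the bonds to hydrogen; in the first reaction the two bonds to hydrogen that break have no such stretch at the saddle point, and these stretches' zero-point energy comes off the barrier; the modes above 2,500 cm-1 put 9.5 kcal/mol between the two zero-point steps, and all other modes together close 6.6 kcal/mol of that gap again.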